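Two computed reactions are set side by side in this case: the first reaction is `N[C:7](=[O:2])/[C:5](N)=[C:1](\N)O>>N[C:7]1=[C:5](N)[C@:1](N)(O)[O:2]1` and the second reaction is `C[C:10](N)([OH:8])[CH2:12][CH:11]=O>>C[C:10](N)=[CH2:12].O=[CH:11][OH:8]`. Do their two barriers keep their order and their distance from one another on the way from electronic energy to free energy?

The first reaction starts from an open chain of three carbon atoms, `N[C:7](=[O:2])/[C:5](N)=[C:1](\N)O`. C7 is the carbon of a primary amide: it carries an amino group and the carbonyl oxygen O2. C5, next to it, carries an amino group of its own and is drawn with a double bond to C1. C1 closes the chain and carries an amino group and a hydroxyl group. The product `N[C:7]1=[C:5](N)[C@:1](N)(O)[O:2]1` holds the same atoms, now with O2, C7, C5 and C1 joined in a ring of four. What must happen can be read off the two drawings. C1-O2 forms, and this new bond closes the ring. C1-C5 drops to a single bond. C7-C5 rises to a double bond. C7-O2 drops to a single bond, and the carbonyl oxygen becomes the ring oxygen. One bond forms, and the drawings show none that breaks. At the end C1 has four single bonds, to its amino group, its hydroxyl group, O2 and C5, and it is drawn as a stereocentre. The amide carbonyl group is gone, and the carbon-carbon double bond has moved by one place along the chain. The three amino groups and the hydroxyl group stay on the carbon atoms that bore them at the start.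

The second reaction starts from `C[C:10](N)([OH:8])[CH2:12][CH:11]=O`, a chain in which all carbon-carbon bonds are single. C10 carries four different groups: a methyl group, an amino group, the hydroxyl group with O8, and the methylene carbon C12. C12 in turn is joined to C11, the carbon of an aldehyde group. Two molecules stand at the end, `C[C:10](N)=[CH2:12]` and `O=[CH:11][OH:8]`. C11-O8 forms. C12-C11 breaks. C10-O8 breaks. C10-C12 rises to a double bond. The hydroxyl group leaves C10 and arrives at C11, with its hydrogen still on O8. The aldehyde carbon, cut from the chain, ends as the carbon of a carboxylic acid group. What remains is a three-carbon amine with a double bond at the chain's end, its methyl and amino groups still on C10.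

Read side by side, the drawings show several things in common. In each reaction one carbon-oxygen bond forms, and one carbon-carbon bond rises to a double bond. In each, the reacting atoms form a ring of four atoms at the transition state, three carbon atoms and one oxygen atom. Each has a carbon atom that carries an amino group and a hydroxyl group at once. In the first reaction this is C1, which keeps both groups. In the second reaction it is C10, which keeps its amino group and gives up its hydroxyl group.

The drawings differ in much else. The oxygen that makes the new bond is a carbonyl oxygen in the first reaction and a hydroxyl oxygen in the second reaction. The product of the first reaction is a ring; the products of the second reaction are two molecules with no ring in them. The first reactant carries three amino groups, the second reactant one. A carbon-carbon double bond is drawn on both sides of the first reaction and only on the product side of the second reaction. On the count of molecules and on the part of hydrogen, the second reaction turns one molecule into two, the first reaction one into one; in neither is a hydrogen among the atoms whose bonds form or break.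

How high is each barrier, and how is it told in each of the five kinds of energy?

Each barrier is counted from the minimum at the reactant end of the path; all stand at ωB97M-V/def2-TZVP on geometries from B3LYP-D3(BJ)/def2-SVP in the gas phase. The frequencies at B3LYP-D3(BJ)/def2-SVP give the zero-point and thermal terms; the temperature is 298.15 K. For the first reaction, in kcal/mol: 48.1 in electronic energy, 46.8 with zero-point energy, 46.6 as an enthalpy, 47.1 as a free energy (harmonic, 1 atm), 47.0 as a free energy (low modes after Grimme, 1 M). For the second reaction, in kcal/mol: 43.8 in electronic energy, 42.6 with zero-point energy, 42.3 as an enthalpy, 43.1 as a free energy (harmonic, 1 atm), 43.0 as a free energy (low modes after Grimme, 1 M).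

In the calculation, zero-point energy shifts the first reaction's barrier by -1.3 kcal/mol and the second's by -1.2 kcal/mol: the two steps are about the same. For the step that comes behind the enthalpy, from enthalpy to free energy (harmonic, 1 atm) the first reaction's barrier shifts by +0.5 kcal/mol and the second's by +0.8 kcal/mol: the two steps are about the same. Where do these two zero-point steps stand among other computed reactions of the same kind? Among the 5,363 computed reactions in which one molecule stays one the zero-point step has a median of -2.2 kcal/mol and its first and last tenth at -3.9 kcal/mol and -0.9 kcal/mol: the first reaction's, -1.3 kcal/mol, lies between these two tenths. The second reaction's zero-point step, -1.2 kcal/mol, lies above the last tenth of the 1,588 computed reactions in which one molecule ends as more: median -4.2 kcal/mol, first and last tenth -6.1 kcal/mol and -2.3 kcal/mol. A move of the standard state from 1 atm to 1 M changes neither free-energy barrier: one species goes in and one saddle point comes out in each reaction. As for the order and the distance of the two barriers, counted as the first reaction's barrier less the second's, the gap is +4.3 kcal/mol in electronic energy and +4.0 kcal/mol in free energy (low modes after Grimme, 1 M): it has moved by less than 1.0 kcal/mol. On the zero-point steps once again, this pair's two zero-point steps are about the same; in 66 of 100 pairs of this kind the zero-point step is the lower for the reaction whose molecule ends as more.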